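The structures of `C[Si](C)(C)[C@@H:1]1[C:8](=O)[CH:9]=[C:2]1c1ccoc1>>C[Si](C)(C)/[CH:1]=[C:2](\c1ccoc1)[CH:9]=[C:8]=O` carry two substituents at the reacting carbons: a trimethylsilyl group and a furan ring. The trimethylsilyl group stands on C1, which also bears one hydrogen and is the stereocentre of the reactant as drawn. The furan ring stands on C2, joined through a ring carbon that is not bonded to the ring oxygen. C8 is the carbonyl carbon, and C9 bears one hydrogen and no other substituent. The step drawn here, read from left to right, is an electrocyclic ring opening of a cyclobutenone to a vinylketene.

The reactant is a four-membered carbocycle with one ketone and one ring double bond. Inside that ring C1 is bonded to C8 and to C2, while C9 is bonded to C8 and, through the double bond, to C2. C1 is thus the one ring carbon with no double bond of its own in the reactant, and the silicon-bearing carbon lies directly between the carbonyl carbon and the furan-bearing alkene carbon.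

In this step one bond breaks and none forms. C8-C1 breaks, and with it the ring is lost. C8-C9 rises to a double bond, and C8 then stands at the centre of the ketene unit, doubly bonded to C9 and to its oxygen. C2-C1 rises to a double bond. C9-C2 drops to a single bond.

The product is an open chain that runs C1, C2, C9, C8 and ends in the oxygen. In it C1 still bears the trimethylsilyl group and its hydrogen, but it is now an alkene carbon, and the stereocentre of the reactant is gone. C2 still bears the furan ring, and C9 still bears its hydrogen. As drawn, the bonds of the furan ring stay as they are, and so do the bond from C1 to silicon and the bond from C2 to the furan ring. The product is drawn with a defined configuration at its new alkene.

Energies are electronic, at B3LYP-D3(BJ)/def2-SVP in the gas phase, counted from the minimum at the reactant end of the path; how far a bond has come means the share made of its change in Wiberg bond order between the path's two ends. The step has a barrier of 24.5 kcal/mol and a reaction energy of +3.6 kcal/mol. The saddle point in numbers: C8-C1 2.13 Å (bond order 0.42). There the breaking bond has come 57% of its way; in its class, 632 steps computed alike, the median is 59% and eight of ten lie between 56% and 63%: this step lies at the lower edge of that span, within a point of its end. Of these steps the half with a reaction energy of -1.5 kcal/mol or under has its saddle points at a median of 58%, the other half at 60%: in this class the bonds have come less far at the saddle points of the steps with the lower reaction energies; this step is of the half with the higher reaction energies. Three classes computed alike, in the order of their median reaction energies, each with that median and with the median of how far the bonds have come at its saddle points: 233 steps of the kind a 1,3-dipolar cycloaddition of a diazo compound to an alkyne: -44.0 kcal/mol, 27%; 43 steps of the kind a retro-Diels-Alder loss of an alkene from a bicyclooctadiene to an arene: -10.3 kcal/mol, 50%; this step's own class, 632 steps: -1.5 kcal/mol, 59%. Within 4 points of the median of this step's class: there lie eight of ten or more of its steps, and so much a next step of the class has to allow for; less far the lower that next step's reaction energy.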